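`CCC1(CC)CC[C:5](=[O+:6][O-:4])[CH2:1]C1`

H1-O4 has to be made and H1-C1 has to be broken, and the whole step is `CCC1(CC)CC[C:5](=[O+:6][O-:4])[CH2:1]C1>>CCC1(CC)CC[C:5]([O:6][OH:4])=[CH:1]C1`. The step drawn here, read from left to right, is a 1,4-shift of a hydrogen from the syn alkyl group of a carbonyl oxide to its end oxygen. Reactant first. It is a cyclohexane ring carrying a carbonyl oxide at C5: C5 is double-bonded to O6, and O6 is singly bonded to the end oxygen O4. As drawn, O6 has the formal positive charge and O4 the formal negative one. C5 bears no hydrogen; its two other bonds go to ring carbons, C1 on one side and a ring methylene on the other. C1 is a ring methylene as well, bearing H1 and one further hydrogen, and its second ring neighbour is again a methylene. The ring carbon three bonds from C5, either way round, is quaternary and carries two ethyl groups. The product is a cyclohexene and a vinyl hydroperoxide with no formal charges. C1-C5 rises to a double bond and C5-O6 drops to a single bond. C5 now bears O6, O6 bears O4, and O4 bears the former H1, while C1 is left with one hydrogen. In this class one molecule passes through the saddle point; level, geometries and harmonic frequencies: B3LYP-D3(BJ)/def2-SVP; an ideal gas, 298.15 K, 1 atm; barriers count from the reactant at its lowest located minimum. From electronic to Gibbs free energy a barrier adds three changes: zero-point energy, thermal enthalpy, and entropy times minus the temperature. This step's barrier is 15.0 kcal/mol in electronic energy and 12.9 kcal/mol in free energy: a correction of -2.1 kcal/mol. Over 63 counted steps of the class: a median correction of -2.4 kcal/mol, -3.4 kcal/mol to -2.0 kcal/mol for four in five; this step's correction lies inside that range. The class's lesson for a further step: electronic barrier less 2.4 kcal/mol for the barrier in free energy; a margin of 1.0 kcal/mol covered at least four in five counted steps. What the median correction gives here, 12.6 kcal/mol, misses the computed 12.9 kcal/mol by 0.3 kcal/mol: inside the margin.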